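The bonds to be made and broken in `C1CC1[NH2+:8][BH3-:7].CCC[N:6]=[CH2:1]>>C1CC1[NH:8][BH2:7].CCC[NH:6][CH3:1]` are four by label: H8-N6 and H7-C1 form, H8-N8 and B7-H7 break.

As drawn, from left to right, this step is a transfer of two hydrogens from an amine borane to an imine.

The amine borane `[BH3-:7][NH2+:8]C1CC1` has a cyclopropyl group on N8, which also carries H8 and one other hydrogen and is bound to B7. N8 is drawn with a formal positive charge. B7 is drawn with a formal negative charge and holds H7 and two other hydrogens. Its partner, the imine `[CH2:1]=[N:6]CCC`, has a methylene end, C1, doubly bound to N6, and N6 carries a propyl chain. H8 passes from N8 to N6, and H7 passes from B7 to C1. C1-N6 drops to a single bond. On the product side, `CCC[NH:6][CH3:1]` is an amine: N6 has three single bonds, to the propyl chain, to C1 and to the former H8. C1 is now the carbon of a methyl group, with the former H7 and two other hydrogens. The second product, `[BH2:7][NH:8]C1CC1`, is an aminoborane: N8 bears the cyclopropyl group and one hydrogen and is bound to B7, which bears two hydrogens. Both of these atoms are neutral as drawn.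

Both levels are run on one set of geometries, from B3LYP-D3(BJ)/def2-SVP; electronic energies in the gas phase are used throughout; a reaction energy is the difference between the separate, relaxed molecules of the two sides.

At B3LYP-D3(BJ)/def2-SVP this step's reaction energy is -30.3 kcal/mol; at B3LYP-D3(BJ)/def2-TZVP it is -29.0 kcal/mol; that is a shift of +1.3 kcal/mol.

In this class, with 127 steps counted, the median shift is +1.1 kcal/mol and eight of ten fall between +0.5 kcal/mol and +1.8 kcal/mol; this step, one of those counted, lies inside that span.

Given a further step of the class, the reaction energy at B3LYP-D3(BJ)/def2-TZVP is estimated as the one at B3LYP-D3(BJ)/def2-SVP plus 1.1 kcal/mol, allowing 0.7 kcal/mol (how far the span above reaches from its median); it is the shift's spread that the margin measures: how near either level comes to the true value is another matter.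

Applied to this step, the rule turns -30.3 kcal/mol into -29.2 kcal/mol (plus 1.1 kcal/mol), where B3LYP-D3(BJ)/def2-TZVP gives -29.0 kcal/mol, a gap of 0.2 kcal/mol, inside the margin.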